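`CC(C)C[S@@:8](=O)[O:4][C:3](C)(C)[C:6]#[CH:7]`

Five atoms make up the ring in which the bonds change: S8, O4, C3, C6 and C7. The step as drawn is `CC(C)C[S@@:8](=O)[O:4][C:3](C)(C)[C:6]#[CH:7]>>CC(C)C[S:8](=O)([CH:7]=[C:6]=[C:3](C)C)=[O:4]`. As drawn, from left to right, this step is a [2,3] rearrangement of a propargyl sulfinate to an allenyl sulfone.

Start with the left side. S8 holds the isobutyl group, a double-bonded oxygen and O4. O4 links S8 to C3, and C3 carries two methyl groups and no hydrogen. C6 joins C3 to the triple bond, and C7, the end of that triple bond, carries one hydrogen. On the right side, S8 is bonded to C7, O4 is a second double-bonded oxygen on S8, and C3, C6 and C7 form an allene chain. So C7-S8 forms and C3-O4 breaks. O4-S8 rises to a double bond, C6-C3 rises to a double bond, and C7-C6 goes from triple to double.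

How long are the two drawn bonds at the saddle point? The optimised structure has C7-S8 at 2.38 Å and C3-O4 at 1.92 Å at the transition state. How far has each one come? Here by bond order is meant the Wiberg bond order in the IAO basis, by charge the IAO charge, at B3LYP-D3(BJ)/def2-SVP. C7-S8 stands at 36% of its change in bond order at the transition state, and C3-O4 stands at 53% of its change in bond order. The saddle point also carries a synchronicity of 0.81 at the transition state.

What about the other three bonds of the ring? The calculation has C6-C3 with a bond order of 1.29 at the transition state, O4-S8 with a bond order of 0.97 and C7-C6 with a bond order of 2.43.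

What happens to the charges on the sulfur and oxygen pair? The reactant has -0.58 e on O4 at the reactant end of the path and 1.22 e on S8. The saddle point has -0.74 e on O4 at the transition state and 1.44 e on S8.

Where does this point lie between the two ends, and is there any stop on the way? The saddle point is central, and along the path the bonds change in one stage.

How high is the climb? Here the level is ωB97M-V/def2-TZVP//B3LYP-D3(BJ)/def2-SVP in the gas phase, energies are told in electronic energy and a barrier is measured from the minimum at the reactant end of the path, save where something else is named. The calculation gives a barrier that comes to 30.7 kcal/mol in electronic energy above the minimum at the reactant end of the path at ωB97M-V/def2-TZVP//B3LYP-D3(BJ)/def2-SVP in the gas phase. Where does the step end? It closes with a reaction energy that comes to -12.2 kcal/mol in electronic energy between the minima at the two ends of the path at ωB97M-V/def2-TZVP//B3LYP-D3(BJ)/def2-SVP in the gas phase.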